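I start with what is drawn. The reactant is `C/C(=N\O)OC=O`, and with labels it is `C/[C:9](=[N:1]\O)[O:8][CH:6]=O`. C9 carries a methyl group. C9 is double-bonded to N1, and N1 carries a hydroxyl group. C9 is also single-bonded to O8. O8 holds the formyl carbon C6, which has its own carbonyl oxygen and one hydrogen. The product is `C[C:9](=[O:8])[N:1](O)[CH:6]=O`. There the formyl group sits on N1, and O8 is a carbonyl oxygen on C9.

I list the changes. C6-N1 forms. C6-O8 breaks. C9-O8 rises to a double bond. C9-N1 drops to a single bond. The formyl group moves from oxygen to nitrogen within one molecule. The reacting atoms N1, C9, O8 and C6 make a ring of four atoms at the transition state.

What would one expect from the structures alone? The forecaster reasoned that the lone pair on N1 must reach C6 through this tight four-atom loop. It reasoned that the hydroxyl oxygen on N1 would make the nitrogen a weaker nucleophile. The forecaster thought that the formyl carbon is a good electrophile and that this would help. The forecaster pictured the nitrogen adding to C6 and building a tetrahedral-like carbon, and it thought that only then would the link from C6 to O8 let go. It expected one saddle point, yet a path with two stages. The forecaster argued that the cost of the four-atom ring and the pull of an energy-releasing step would balance, so it guessed a central transition state. The forecaster judged that the four-centre geometry should make the barrier costly.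

Now I walk the path. I fix my conventions before any number appears: the level is B3LYP-D3(BJ)/def2-SVP in the gas phase and the energies are given in electronic energy, unless something else is named; a barrier is counted from the minimum at the reactant end of the path. For the bonds, by bond order is meant the Wiberg bond order in the IAO basis, by charge the IAO charge.

I go straight to the top of the profile and look at C6 between its two partners. The calculation gives this: 48% into the stretch of the path in which the bonds change, the electronic energy at B3LYP-D3(BJ)/def2-SVP in the gas phase stands at 26.3 kcal/mol above the minimum at the reactant end of the path; C6-N1 is 1.84 Å long (bond order 0.47), C6-O8 is 1.78 Å long (0.47). C6 is held by N1 and O8 at once there. The height of the climb comes out of the calculation as a 26.3 kcal/mol barrier in electronic energy above the minimum at the reactant end of the path at B3LYP-D3(BJ)/def2-SVP in the gas phase. On the same geometries the calculation also yields a 27.4 kcal/mol barrier in electronic energy above the minimum at the reactant end of the path at ωB97M-V/def2-TZVP//B3LYP-D3(BJ)/def2-SVP in the gas phase. On the height, the blind forecast of 31.0 kcal/mol for the barrier in electronic energy above the minimum at the reactant end of the path at B3LYP-D3(BJ)/def2-SVP in the gas phase came out 4.7 kcal/mol too high.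

Where on the path does this top sit? By the calculation, the blind forecast that the transition state would be central holds: judged by how far the bond changes have come, the transition state is central.

Next I want the sequence of the two bonds at C6. On that question, the forecast that C6-N1 would change before C6-O8 along the path stays open: the calculation does not settle it.

I move on toward the product end. What to look at now is how much hold O8 still has on C6, and what N1 has taken over. The calculation finds that 74% into the stretch of the path in which the bonds change, the electronic energy at B3LYP-D3(BJ)/def2-SVP in the gas phase stands at 10.7 kcal/mol above the minimum at the reactant end of the path; C6-N1 is 1.52 Å long (bond order 0.84), C6-O8 is 2.25 Å long (0.09).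

One question is left: does the profile show separate phases on its way across? On the form of the path, the blind forecast that the path would run in two stages does not hold: the path has a single stage.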